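What is "the barrier" of the step `N#Cc1cccc([N:9]=[N+:5]=[N-:2])c1.C1CC1[C:6]#[CH:1]>>N#Cc1cccc(-[n:9]2[n:5][n:2][cH:1][c:6]2C2CC2)c1`, given that one saddle point can be quoted as several correct numbers?

Two bonds have to be made, N9-C6 and N2-C1, and the drawing marks none as broken. N9 is the azide nitrogen that carries the benzene ring with its cyano group, and it bonds to C6, the alkyne carbon that carries the cyclopropyl group. N2 is the terminal azide nitrogen, and it bonds to C1, the alkyne carbon that carries hydrogen. C6-C1 is drawn as a triple bond in the reactant and N5-N2 as a double bond, and in the product both stand inside the new ring. The product has a new five-membered ring.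

As drawn, from left to right, this step is a 1,3-dipolar cycloaddition of an azide to an alkyne.

How high does the saddle point stand above the two separated molecules? How far does that figure move with the kind of energy, with the level of theory and with the medium?

For the answer, energies are given in electronic energy at ωB97M-V/def2-TZVP//B3LYP-D3(BJ)/def2-SVP in the gas phase and a barrier is counted from the separated molecules, unless something else is named. The calculation puts the step at an 18.7 kcal/mol barrier at ωB97M-V/def2-TZVP//B3LYP-D3(BJ)/def2-SVP in the gas phase, in electronic energy, above the separated molecules.

Now the kind of energy, one term at a time. Zero-point energy is the vibrational energy that a molecule keeps even at absolute zero. With that term included, the step has a 19.2 kcal/mol barrier at ωB97M-V/def2-TZVP//B3LYP-D3(BJ)/def2-SVP in the gas phase, in electronic energy with zero-point energy, above the separated molecules. The enthalpy of the same saddle point gives a 19.0 kcal/mol barrier at ωB97M-V/def2-TZVP//B3LYP-D3(BJ)/def2-SVP in the gas phase, in enthalpy, above the separated molecules. Free energy is the next kind, and here the step has a 30.7 kcal/mol barrier at ωB97M-V/def2-TZVP//B3LYP-D3(BJ)/def2-SVP in the gas phase, in free energy (harmonic, 1 atm), above the separated molecules. Going from electronic energy to free energy (harmonic, 1 atm) at B3LYP-D3(BJ)/def2-SVP in the gas phase raises the barrier, counted from the separated molecules, by 12.0 kcal/mol.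

Two further choices belong to free energy: the treatment of low modes and the standard state. With the low modes treated after Grimme, the saddle point carries a 32.2 kcal/mol barrier at ωB97M-V/def2-TZVP//B3LYP-D3(BJ)/def2-SVP in the gas phase, in free energy (low modes after Grimme, 1 atm), above the separated molecules. A change of standard state in the harmonic treatment gives a 28.8 kcal/mol barrier at ωB97M-V/def2-TZVP//B3LYP-D3(BJ)/def2-SVP in the gas phase, in free energy (harmonic, 1 M), above the separated molecules. Both choices applied at once give a 30.3 kcal/mol barrier at ωB97M-V/def2-TZVP//B3LYP-D3(BJ)/def2-SVP in the gas phase, in free energy (low modes after Grimme, 1 M), above the separated molecules.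

Next comes the level of theory, with the geometries held fixed. Level after level on the same structures (the saddle point and the minima on both sides, from B3LYP-D3(BJ)/def2-SVP), the barrier in electronic energy above the separated molecules in the gas phase reads 12.4 kcal/mol at B3LYP-D3(BJ)/def2-SVP, 21.7 kcal/mol at M06-2X/def2-TZVP, 15.2 kcal/mol at PBE0-D3(BJ)/def2-TZVP and 18.7 kcal/mol at ωB97M-V/def2-TZVP. With B3LYP-D3(BJ)/def2-SVP as the reference, M06-2X/def2-TZVP//B3LYP-D3(BJ)/def2-SVP gives a barrier, counted from the separated molecules, that is 9.3 kcal/mol higher, in electronic energy in the gas phase. With B3LYP-D3(BJ)/def2-SVP as the reference, PBE0-D3(BJ)/def2-TZVP//B3LYP-D3(BJ)/def2-SVP gives a barrier, counted from the separated molecules, that is 2.8 kcal/mol higher, in electronic energy in the gas phase.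

The medium comes last. Two solvents enter, each through two continuum models. At B3LYP-D3(BJ)/def2-SVP, in electronic energy, a conductor-like polarizable continuum model of acetonitrile in place of the gas phase raises the barrier, counted from the separated molecules, by 2.2 kcal/mol. At B3LYP-D3(BJ)/def2-SVP, in electronic energy, the SMD (solvation model based on density) continuum model of acetonitrile in place of the gas phase raises the barrier, counted from the separated molecules, by 1.4 kcal/mol. At B3LYP-D3(BJ)/def2-SVP, in electronic energy, a conductor-like polarizable continuum model of toluene in place of the gas phase raises the barrier, counted from the separated molecules, by 1.3 kcal/mol. At B3LYP-D3(BJ)/def2-SVP, in electronic energy, the SMD (solvation model based on density) continuum model of toluene in place of the gas phase moves the barrier, counted from the separated molecules, by 0.4 kcal/mol: the two values count as about the same.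

Where does the step lead? The step has a reaction energy of -62.8 kcal/mol at B3LYP-D3(BJ)/def2-SVP in the gas phase, in electronic energy, between the minima at the two ends of the path. It also has a reaction energy of -65.1 kcal/mol at ωB97M-V/def2-TZVP//B3LYP-D3(BJ)/def2-SVP in the gas phase, in electronic energy, between the minima at the two ends of the path.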